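The trimethylsilyl member is `C[Si](C)(C)/[CH:3]=[CH:1]/[CH2:8][B:9](Cl)Cl>>C[Si](C)(C)[C@H:3]([CH:1]=[CH2:8])[B:9](Cl)Cl`, and the tert-butyl member is `CC(C)(C)/[CH:3]=[CH:1]/[CH2:8][B:9](Cl)Cl>>CC(C)(C)[C@@H:3]([CH:1]=[CH2:8])[B:9](Cl)Cl`.

The two reactions shown share their class: either one, taken from left to right as drawn, is a 1,3-borotropic shift of an allylboron compound.

One group separates the two: on C3 the trimethylsilyl member carries a trimethylsilyl group, bound through silicon, and the tert-butyl member carries a tert-butyl group, bound through its quaternary carbon. On the left-hand side of each reaction stands a chain of three carbons, C3, C1 and C8, with the double bond between C3 and C1; the end carbon C8 is a methylene that bears the dichloroboryl group through B9. On the right-hand side the dichloroboryl group stands on C3, and C8 is a terminal methylene end. For both members, B9-C3 forms and B9-C8 breaks. C8-C1 rises to a double bond and C1-C3 drops to a single bond. C3 becomes a stereocentre, bearing hydrogen, the changed group, B9 and C1. The changed group sits on C3 on both sides, directly on an atom whose bonds change. On the left-hand side, C3 lies three bonds from B9; on the right-hand side, the changed group and B9 share C3.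

Neither kind of energy has structures of its own: structures and harmonic frequencies are those of B3LYP-D3(BJ)/def2-SVP; for both members the reaction energy is taken between the reactant and the product, each at its lowest located minimum, right-hand side less left-hand side; two reaction energies within 1.0 kcal/mol of each other are too close to call; otherwise the more negative one is named as the lower; the four reaction energies are computed at B3LYP-D3(BJ)/def2-SVP for the gas phase; in the zero-point-corrected energy each molecule's electronic energy is raised by the zero-point energy of its harmonic vibrations.

For the reaction energy in electronic energy the calculation returns -5.6 kcal/mol for the trimethylsilyl member and 3.4 kcal/mol for the tert-butyl member; the trimethylsilyl member's reaction energy is the lower of the two, by 9.0 kcal/mol.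

In the zero-point-corrected energy the trimethylsilyl member shows a reaction energy of -5.4 kcal/mol, the tert-butyl member one of 3.4 kcal/mol; the difference comes to 8.8 kcal/mol, and the lower value belongs to the trimethylsilyl member.

Run the tert-butyl member's reaction forwards and the trimethylsilyl member's backwards, on paper: the energy of that exchange is the tert-butyl member's reaction energy less the trimethylsilyl member's.

The trimethylsilyl member's reaction energy shifts by +0.2 kcal/mol between electronic energy and the zero-point-corrected energy; the tert-butyl member's shifts by 0.0 kcal/mol; the difference between the two changes by 0.2 kcal/mol, from +9.0 kcal/mol to +8.8 kcal/mol.

From 89 reactions of this class 88 pairs were formed and counted: a pair's difference changes by a median of 0.4 kcal/mol, against 0.2 kcal/mol for a reaction energy alone, both as sizes; in eight pairs out of ten the change is 0.6 kcal/mol or less; for the 69 pairs that can be ranked in electronic energy, the ranking in the zero-point-corrected energy is the same in 69, reversed in none and too close to call in none; this pair was itself counted.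

If a further pair from the class is to be judged, the difference in the zero-point-corrected energy can be put equal to the one in electronic energy, a rule that is off by 0.6 kcal/mol or less eight times out of ten; in 69 of the 69 ranked pairs the lower member stays the same; single reaction energies are shifted no more than differences in this class: 0.2 kcal/mol against 0.4 kcal/mol in the median; agreement between the two settings is counted; the accuracy of the harmonic treatment is a separate matter.

This pair: a change of 0.2 kcal/mol in the difference, within the 0.6 kcal/mol that covers eight pairs in ten; the trimethylsilyl member stays the lower member, in electronic energy and in the zero-point-corrected energy.

How often such an estimate holds was counted on some computed cases of the class; for further cases it may hold less often.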